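`COc1ccc([C:5]2=[C:9](Cl)[CH2:2][C:3](=[O:7])[CH2:8]2)cc1`

The bonds to watch are C2-C3 and C8-C3, the two ring bonds of the carbonyl carbon C3, in this reaction: `COc1ccc([C:5]2=[C:9](Cl)[CH2:2][C:3](=[O:7])[CH2:8]2)cc1>>COc1ccc([C:5]([C:9](Cl)=[CH2:2])=[CH2:8])cc1.[C-:3]#[O+:7]`. The step drawn here, read from left to right, is a cheletropic loss of carbon monoxide from a cyclic ketone to a diene.

The reactant `COc1ccc([C:5]2=[C:9](Cl)[CH2:2][C:3](=[O:7])[CH2:8]2)cc1` is built on a five-membered ring of carbon atoms. C3 carries the carbonyl oxygen O7 and is joined to two methylene carbons, C2 and C8. C2 is bonded to C9, C8 is bonded to C5, and C5 and C9 share the double bond of the ring. The carbonyl group and that double bond are therefore separated by a methylene carbon on either side. C9 carries a chlorine atom. C5 carries a benzene ring with a methoxy group in the para position.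

Two bonds break in this step, C2-C3 and C8-C3, and no bond appears between atoms that were unbonded in the reactant. One molecule gives two. C3 and O7 come away as carbon monoxide, `[C-:3]#[O+:7]`, where C3-O7 rises to a triple bond, drawn with a formal negative charge on C3 and a formal positive charge on O7. The other product is the open-chain diene `[CH2:2]=[C:9](Cl)[C:5](=[CH2:8])c1ccc(OC)cc1`. In it C2-C9 rises to a double bond, C5-C8 rises to a double bond, and C9-C5 drops to a single bond. C2 and C8 are now terminal methylene ends, C9 bears chlorine beside its new double bond, and C5 bears the aryl group beside its own.

In this class one molecule passes through the saddle point; level, geometries and harmonic frequencies: B3LYP-D3(BJ)/def2-SVP; an ideal gas, 298.15 K, 1 atm; barriers count from the reactant at its lowest located minimum. To the electronic barrier are added the changes in zero-point energy and thermal enthalpy and the entropy term, which is minus the temperature times the change in entropy. In free energy the barrier of this step reads 54.2 kcal/mol, in electronic energy 57.2 kcal/mol: they differ by the correction, -3.0 kcal/mol. The entropy term alone comes to -0.6 kcal/mol: a single molecule keeps its translation and nearly all its rotation on the way to the saddle point. Over 386 counted steps of the class: a median correction of -3.0 kcal/mol, -3.6 kcal/mol to -2.4 kcal/mol for four in five; this step's correction lies inside that range. The rule to carry over: electronic barrier less 3.0 kcal/mol gives the barrier in free energy, within 0.6 kcal/mol for at least four in five counted steps. Here: 54.2 kcal/mol with the median correction, 54.2 kcal/mol by the calculation: 0.0 kcal/mol apart, inside the margin.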